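Study notes, starting with the drawing: `CO[C:8]#[CH:9].CCO[BH:4]OCC>>CCO[B:4](OCC)/[CH:9]=[CH:8]/OC`. On the alkyne, C8 carries a methoxy group through its oxygen, and C9 is the terminal carbon with its own hydrogen. On the borane, B4 carries two ethoxy groups, each through oxygen, and H4 is its third neighbour. The step drawn here, read from left to right, is a hydroboration of an alkyne by a free monomeric borane, boron and hydrogen adding to one side over four centres. Three drawn bonds change here. C9-B4 forms, joining boron to the terminal carbon. C8-H4 forms, placing the hydrogen from boron on the methoxy-bearing carbon. B4-H4 breaks. The carbon-carbon link C9-C8 is a triple bond in the alkyne and a double bond in the product. New in the product are the carbon-boron bond at C9 and the carbon-hydrogen bond at C8: C9 now bears B4 and its own hydrogen, C8 now bears the methoxy group and the former H4, and B4 now has C9 as its third neighbour. The product is drawn with B4 and the methoxy group on opposite sides of the double bond. The two barriers told here count from the separated molecules; in this class two molecules meet at the saddle point; all at B3LYP-D3(BJ)/def2-SVP in the gas phase, the geometries and harmonic frequencies too. The energy that vibrations keep at absolute zero, the zero-point energy, differs between starting point and saddle point: that difference is added to the electronic barrier. This step's barrier goes from 24.0 kcal/mol in electronic energy to 24.1 kcal/mol with zero-point energy: by +0.1 kcal/mol. Four in five of 76 counted steps of the class show a correction from +0.1 kcal/mol to +2.2 kcal/mol, median +1.8 kcal/mol; this step's correction lies at the lower end of that range. With 1.8 kcal/mol added, the electronic barrier met the barrier with zero-point energy within 1.7 kcal/mol in at least four of five counted steps; the same serves for a further step of the class. On this step the rule predicts 25.8 kcal/mol, the calculation finds 24.1 kcal/mol, 1.7 kcal/mol away, inside the margin.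

How often such an estimate holds was counted on some computed cases of the class; for further cases it may hold less often.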